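The step as drawn is `CC(=O)/[CH:7]=[N+:3](/C)[O-:8].O=[N+]([O-])[C:6]1=[CH:9]CCC1>>CC(=O)[C@@H:7]1[N:3](C)[O:8][C@@:6]2([N+](=O)[O-])CCC[C@@H:9]12`. Start with what sits on the reacting atoms. C7 carries an acetyl group and one hydrogen, and it is double-bonded to N3. N3 carries a methyl group and a positive charge, and the oxygen on it, O8, carries a negative charge. On the other partner the double bond C9-C6 sits in a ring of carbons. C6 carries the nitro group, while C9 next to it carries one hydrogen. Two bonds form, C7-C9 and O8-C6. They close a new ring made of C7, N3, O8, C6 and C9. C7-N3 and C9-C6 each drop to a single bond.

As drawn, from left to right, this step is a 1,3-dipolar cycloaddition of a nitrone to an alkene. The ring that holds the reacting double bond sits under the dipole's middle atom, and the group on that ring's reacting carbon points away from that atom.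

The forecaster reasoned that the acetyl group made the dipole poor in electrons. It reasoned that the nitro group made the alkene poor in electrons as well. The forecaster thought that two such partners would meet in a balanced way. The carbon-carbon bond forming at the ring carbon without the nitro group should help. Closing the oxygen onto a carbon that becomes quaternary should cost something. Over the whole step, trading two pi bonds for two new single bonds should release energy. Some of that should be paid back by the conjugation lost at the acetyl and nitro groups. The quaternary nitro-bearing carbon of the product should cost something too.

Now for the numbers. The setting, unless another is named: electronic energy, ωB97M-V/def2-TZVP//B3LYP-D3(BJ)/def2-SVP, the gas phase, with a barrier measured from the separated molecules. The calculation finds a barrier of 13.0 kcal/mol in electronic energy above the separated molecules at ωB97M-V/def2-TZVP//B3LYP-D3(BJ)/def2-SVP in the gas phase. As for that climb, the blind forecast of 13.0 kcal/mol for the barrier in electronic energy above the separated molecules at ωB97M-V/def2-TZVP//B3LYP-D3(BJ)/def2-SVP in the gas phase proved exactly right, which counts as a hit.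

A chemist planning a reaction rarely stops at the bare electronic energy, so take the same saddle point through the other kinds of energy. Zero-point energy is the energy of vibration that a molecule keeps even in its lowest state. With that term included, the result is a barrier of 13.8 kcal/mol in electronic energy with zero-point energy above the separated molecules at ωB97M-V/def2-TZVP//B3LYP-D3(BJ)/def2-SVP in the gas phase. Enthalpy brings a barrier of 13.4 kcal/mol in enthalpy above the separated molecules at ωB97M-V/def2-TZVP//B3LYP-D3(BJ)/def2-SVP in the gas phase. The next kind on the list gives a barrier of 27.2 kcal/mol in free energy (harmonic, 1 atm) above the separated molecules at ωB97M-V/def2-TZVP//B3LYP-D3(BJ)/def2-SVP in the gas phase. Handling the low modes by Grimme's treatment gives a barrier of 27.8 kcal/mol in free energy (low modes after Grimme, 1 atm) above the separated molecules at ωB97M-V/def2-TZVP//B3LYP-D3(BJ)/def2-SVP in the gas phase. A change of standard state then leaves a barrier of 25.9 kcal/mol in free energy (low modes after Grimme, 1 M) above the separated molecules at ωB97M-V/def2-TZVP//B3LYP-D3(BJ)/def2-SVP in the gas phase.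

All of these start from the two molecules apart. The two partners can also be counted from the complex they form. From there the calculation has a barrier of 20.1 kcal/mol in electronic energy above the complex of the two partners at ωB97M-V/def2-TZVP//B3LYP-D3(BJ)/def2-SVP in the gas phase. The same start, with Grimme's low modes, gives a barrier of 20.9 kcal/mol in free energy (low modes after Grimme, 1 atm) above the complex of the two partners at ωB97M-V/def2-TZVP//B3LYP-D3(BJ)/def2-SVP in the gas phase.

That leaves where the step leads. The step has a reaction energy that comes to -28.9 kcal/mol in electronic energy between the minima at the two ends of the path at ωB97M-V/def2-TZVP//B3LYP-D3(BJ)/def2-SVP in the gas phase. The same path shows a reaction energy that comes to -20.7 kcal/mol in electronic energy between the minima at the two ends of the path at B3LYP-D3(BJ)/def2-SVP in the gas phase. The two sides show a reaction energy that comes to -40.1 kcal/mol in electronic energy between the separate, relaxed molecules of the two sides at ωB97M-V/def2-TZVP//B3LYP-D3(BJ)/def2-SVP in the gas phase. The blind forecast of -26.0 kcal/mol for the reaction energy in electronic energy between the separate, relaxed molecules of the two sides at ωB97M-V/def2-TZVP//B3LYP-D3(BJ)/def2-SVP in the gas phase proved 14.1 kcal/mol too high.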